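On seeing `C[C@H:6]1[C:1](Br)=[CH:7][CH2:8][S:9]1(=O)=O>>C/[CH:6]=[C:1](\Br)[CH:7]=[CH2:8].O=[S:9]=O`, the first thought goes to the five-membered ring and to what must leave it. Its sulfur S9 is joined to C6 and C8, and both C6-S9 and C8-S9 break. C6-C1 and C7-C8 rise to double bonds, and C1-C7 drops to a single bond. C6 bears a methyl group, C1 a bromine and C8 two hydrogens. As drawn, from left to right, this step is a cheletropic loss of sulfur dioxide from a 3-sulfolene to a diene.

What has to be settled from the drawing alone? Three things: how the two bonds share the work, where along the path the saddle point stands, and what the climb costs. The forecaster reasoned that both bonds would break in one motion. The forecaster argued that a ring opened at one side only would cost too much. The forecaster reasoned that the secondary carbon C6 would hold S9 more weakly than the primary C8. C6-S9 was expected to stretch further than C8-S9. The forecaster pictured the carbon frame flattening toward a diene with the sulfur still close. The forecaster concluded that such a transition state would be central. The bromine on C1 was expected to help the growing conjugation and trim the barrier slightly. Loss of a small molecule should trim the free-energy barrier a little further. The forecaster guessed a figure for the barrier and for each of the two lengths.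

Each of these needs a number behind it, and the geometry comes first. What do the two bonds start from? The optimised structure has C6-S9 measuring 1.87 Å at the reactant end of the path and C8-S9 measuring 1.84 Å. And how far apart do sulfur and C6 stand at the top of the climb? The calculation has C6-S9 measuring 2.20 Å at the transition state. The forecast of 2.50 Å for C6-S9 was 0.30 Å too long. The same question goes to the other carbon. For that end the computed geometry has C8-S9 measuring 2.41 Å. The forecast of 2.30 Å for C8-S9 was 0.11 Å too short, which counts as a hit. The guess that C6-S9 would stretch further than C8-S9, however, does not hold. Does anything stop on the way from ring to fragments? The path has a single stage.

What, then, does the climb cost? Any height needs its reference: barriers are counted from the reactant at its lowest located minimum; unless something else is named they are given in free energy (harmonic, 1 M), in the gas phase, at ωB97M-V/def2-TZVP//B3LYP-D3(BJ)/def2-SVP. Counted this way, the calculation gives a 30.4 kcal/mol barrier in free energy (harmonic, 1 M) above the reactant at its lowest located minimum at ωB97M-V/def2-TZVP//B3LYP-D3(BJ)/def2-SVP in the gas phase. The blind forecast of 33.0 kcal/mol for the barrier in free energy (harmonic, 1 M) above the reactant at its lowest located minimum at ωB97M-V/def2-TZVP//B3LYP-D3(BJ)/def2-SVP in the gas phase was 2.6 kcal/mol too high. And what is the balance between the two sides of the equation, once the fragments have parted? Next comes a reaction energy in free energy (harmonic, 1 M) between the separate, relaxed molecules of the two sides at ωB97M-V/def2-TZVP//B3LYP-D3(BJ)/def2-SVP in the gas phase that comes to 0.7 kcal/mol.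

Lengths alone leave open how far the bonding has gone, so bond orders are the next thing to ask for. By bond order is meant the Wiberg bond order in the IAO basis, by charge the IAO charge, at B3LYP-D3(BJ)/def2-SVP. The bonds to sulfur show a C6-S9 bond order of 0.40 at the transition state and a C8-S9 bond order of 0.30. Along the carbon chain stand a C6-C1 bond order of 1.29, a C7-C8 bond order of 1.42 and a C1-C7 bond order of 1.46. What happens to the charges on the way? The computed pair for sulfur is S9 with a charge of 1.90 e at the reactant end of the path and S9 with a charge of 1.52 e at the transition state. For the carbon bearing the methyl group the pair is C6 with a charge of -0.28 e at the reactant end of the path and C6 with a charge of -0.18 e at the transition state. For the other end of the ring it is C8 with a charge of -0.44 e at the reactant end of the path and C8 with a charge of -0.31 e at the transition state. Where, in the end, does the saddle point stand? C6-S9 has covered 46% of the way to its product bond order, and C8-S9 has covered 61% of the way to its product bond order. On average the two breaking bonds stand at 53% of their change in bond order. The blind forecast that the transition state would be central holds: the transition state is central.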